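Which bonds have to be made and broken in `[BH3-:4][NH3+:6].CC(C)(C)/[CH:9]=[N:5]/C>>[BH2:4][NH2:6].CC(C)(C)[CH2:9][NH:5]C`?

As drawn, from left to right, this step is a transfer of two hydrogens from an amine borane to an imine.

Two bonds have to form, H6-N5 and H4-C9, and two have to break, H6-N6 and B4-H4. Take the two molecules in turn, with the labels in hand. In the amine borane, boron B4 is joined to nitrogen N6 by a single bond, and the molecule holds no carbon. B4 bears three hydrogens, H4 among them, and carries a formal negative charge. N6 also bears three hydrogens, H6 among them, and carries a formal positive charge. The two hydrogens that are handed over therefore start on different atoms: H6 on nitrogen and H4 on boron. The other two hydrogens on each of these atoms are unlabelled and stay where they are.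

The imine is neutral. Its reacting atoms are C9 and N5, joined by a double bond. C9 bears one hydrogen and a tert-butyl group. N5 bears a methyl group and, as drawn, no hydrogen. Each of these two atoms receives one hydrogen: H6 goes to N5, H4 goes to C9, and C9-N5 drops to a single bond.

The imine side ends as an amine, in which N5 bears the former H6 and C9 bears the former H4 as new bonds. On the other side stands a neutral molecule in which B4 and N6 each bear two hydrogens, and the two formal charges are gone.

Both barriers count from the separated molecules, at B3LYP-D3(BJ)/def2-SVP in the gas phase, with geometries and harmonic frequencies of that level; in this class two molecules meet at the saddle point. The energy that vibrations keep at absolute zero, the zero-point energy, differs between starting point and saddle point: that difference is added. A correction of -1.2 kcal/mol leads from 4.8 kcal/mol in electronic energy to 3.6 kcal/mol with zero-point energy. Over 49 counted reactions of the class: a median of -1.3 kcal/mol, -1.9 kcal/mol to -0.8 kcal/mol for four in five. Taking 1.3 kcal/mol off the electronic barrier of each of these reactions gave the one with zero-point energy to within 0.6 kcal/mol in at least four cases in five: the margin to keep. For this reaction the median correction gives 3.5 kcal/mol, the computed barrier 3.6 kcal/mol: a gap of 0.1 kcal/mol, inside the margin. With the geometries unchanged, a better level, ωB97M-V/def2-TZVP, gives this step an electronic barrier of 11.9 kcal/mol.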